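`CC(C)Oc1cc[c:9](-[c:5]2[n:2][o:8][c:3](=O)[o:1]2)cn1`

C9, a carbon of the pyridine ring, carries the dioxazolone ring through its bond to C5 in the step `CC(C)Oc1cc[c:9](-[c:5]2[n:2][o:8][c:3](=O)[o:1]2)cn1>>CC(C)Oc1cc[c:9]([N:2]=[C:5]=[O:1])cn1.O=[C:3]=[O:8]`. The step drawn here, read from left to right, is a loss of carbon dioxide from a dioxazolone to an isocyanate (the Lossen type). The reactant `CC(C)Oc1cc[c:9](-[c:5]2[n:2][o:8][c:3](=O)[o:1]2)cn1` holds two rings, a six-membered pyridine ring and a five-membered dioxazolone ring, linked by one carbon-carbon bond. On the pyridine ring, C9 has two carbon neighbours, each bearing a hydrogen, and one of these neighbours is also bonded to the ring nitrogen. An isopropoxy group stands on the other carbon next to that nitrogen, para to C9. Round the dioxazolone ring the atoms stand in the order C5, N2, O8, C3, O1, with a double bond between C5 and N2 and an unlabelled carbonyl oxygen on C3. The product side has two molecules. One is the isocyanate `CC(C)Oc1cc[c:9]([N:2]=[C:5]=[O:1])cn1`, in which C9 carries N2, N2 is double-bonded to C5, and C5 is double-bonded to O1. The other is carbon dioxide, `O=[C:3]=[O:8]`, built from C3, O8 and the unlabelled oxygen. The atoms of the five-membered ring divide between these products: C5, N2 and O1 go to the isocyanate, and C3 and O8 go to carbon dioxide. The new bond is C9-N2, which forms as C9 passes from C5 to N2. C9-C5 breaks, N2-O8 breaks, and C3-O1 breaks. C5-O1 rises to a double bond, and O8-C3 also rises to a double bond. By reaction energy is meant the difference between the separate, relaxed molecules of the two sides; the comparison is of electronic energies in the gas phase; the two levels differ in how the energy is computed, not in the structures: the geometries are those of B3LYP-D3(BJ)/def2-SVP. At M06-2X/def2-TZVP this step's reaction energy is -37.7 kcal/mol; at ωB97M-V/def2-TZVP it is -36.0 kcal/mol; that is a shift of +1.7 kcal/mol. Over 256 counted steps of this class, the shift has its median at +1.6 kcal/mol; +1.4 kcal/mol to +1.9 kcal/mol holds eight of ten; this step is among those counted and lies inside that span. With a further step of this class in hand, add 1.6 kcal/mol to its reaction energy at M06-2X/def2-TZVP to estimate the one at ωB97M-V/def2-TZVP, usually to within 0.3 kcal/mol, that span's farthest reach from its median; the margin is on the shift between the two levels alone, not on how accurate either level is. This step by the rule: -37.7 kcal/mol plus 1.6 kcal/mol comes to -36.1 kcal/mol; at ωB97M-V/def2-TZVP the calculation gives -36.0 kcal/mol; the two values lie 0.1 kcal/mol apart, inside the margin.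

How often such an estimate holds was counted on some computed cases of the class; for further cases it may hold less often.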